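`CC(C)/[CH:8]=[S+:2]/[O-:4].CC/[CH:3]=[CH:1]\C`

Take one group, and change only that: the ethyl group on C3 of the alkene becomes a trifluoromethyl group, and everything else stays as it was. You have the ethyl member as `CC(C)/[CH:8]=[S+:2]/[O-:4].CC/[CH:3]=[CH:1]\C>>CC[C@@H:3]1[C@H:8](C(C)C)[S:2][O:4][C@@H:1]1C` and the trifluoromethyl member as `CC(C)/[CH:8]=[S+:2]/[O-:4].C/[CH:1]=[CH:3]\C(F)(F)F>>CC(C)[C@H:8]1[S:2][O:4][C@@H:1](C)[C@H:3]1C(F)(F)F`. Start with the partner they share, `CC(C)/[CH:8]=[S+:2]/[O-:4]`. In it, C8 carries an isopropyl group and a double bond to the positively charged S2, and S2 carries the negatively charged O4. Now read across the arrow. Two bonds form, C8-C3 and O4-C1, and the product has a five-membered ring of C3, C8, S2, O4 and C1. C3-C1 drops to a single bond, and C8-S2 drops to a single bond as well. Where, then, does the change sit? Directly on C3, an atom that gains a bond, and next to C1, which carries the methyl group in both members.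

That leaves you with open questions. What does the new group do to the barrier? What happens at C3, and what happens at the other alkene carbon?

A word on terms before any energy: energies are given in electronic energy at ωB97M-V/def2-TZVP//B3LYP-D3(BJ)/def2-SVP in the gas phase, unless something else is named, and a barrier is counted from the separated molecules. So, the barrier. In the calculation, from the ethyl member to the trifluoromethyl member the barrier in electronic energy above the separated molecules at ωB97M-V/def2-TZVP//B3LYP-D3(BJ)/def2-SVP in the gas phase goes down by 2.3 kcal/mol, from 20.0 kcal/mol to 17.7 kcal/mol. A second pair of barriers stands beside those two: the barrier in electronic energy above the separated molecules at B3LYP-D3(BJ)/def2-SVP in the gas phase for the ethyl member, 9.1 kcal/mol, is higher than that for the trifluoromethyl member, 4.7 kcal/mol.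

Now look at the two transition states, and for these, charges are IAO charges and bond orders are Wiberg bond orders in the IAO basis, at B3LYP-D3(BJ)/def2-SVP. Begin at the atom that carries the change. How long is the new bond there? C8-C3 at the transition state of the trifluoromethyl member, 2.30 Å, is longer than that bond at the transition state of the ethyl member, 2.21 Å. Then turn to the other new bond: O4-C1 at the transition state of the trifluoromethyl member, 2.05 Å, is shorter than that bond at the transition state of the ethyl member, 2.19 Å. How do the two bonds compare within the trifluoromethyl member? The optimised structures answer this: at the transition state of the trifluoromethyl member, O4-C1 and C8-C3 are about equally far along. And where on the path do you stand? Here, the transition state is early in both members.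

What about charge? Go back to the carbon with the group, where the charge on C3 at the transition state of the ethyl member, -0.16 e, is more positive than that at the transition state of the trifluoromethyl member, -0.27 e. At its alkene neighbour, the charge on C1 at the transition state of the trifluoromethyl member, 0.00 e, is more positive than that at the transition state of the ethyl member, -0.04 e. On the partner's side, the charge on O4 at the transition state of the ethyl member, -0.72 e, is more negative than that at the transition state of the trifluoromethyl member, -0.69 e, and the charge on C8 at the transition state of the ethyl member, -0.27 e, and that at the transition state of the trifluoromethyl member, -0.25 e, are about the same.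

Where does each step end? For the finished rings, the reaction energy in electronic energy between the separate, relaxed molecules of the two sides at ωB97M-V/def2-TZVP//B3LYP-D3(BJ)/def2-SVP in the gas phase for the ethyl member, -35.4 kcal/mol, and that for the trifluoromethyl member, -35.1 kcal/mol, are about the same.

Does the barrier go along with the C8-C3 distance at the transition state?

In this pair the lower barrier in electronic energy above the separated molecules at ωB97M-V/def2-TZVP//B3LYP-D3(BJ)/def2-SVP in the gas phase goes with the longer C8-C3 distance at the transition state.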